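`CC[C@:5]1(C=O)[CH2:3][C:8](=O)[O:6]1`

An ethyl group and a formyl group sit on C5 in `CC[C@:5]1(C=O)[CH2:3][C:8](=O)[O:6]1>>CC[C:5](C=O)=[O:6].O=[C:8]=[CH2:3]`, where C5 also carries the ring oxygen O6 and the methylene carbon C3, and C8, bonded to C3 and O6, bears a carbonyl oxygen of its own. The step drawn here, read from left to right, is a [2+2] cycloreversion of a beta-lactone to a ketene and a carbonyl compound. The reactant `CC[C@:5]1(C=O)[CH2:3][C:8](=O)[O:6]1` is a four-membered lactone with a defined configuration at C5. On the product side stand two molecules. One is ketene, `[CH2:3]=[C:8]=O`, which holds C3 as its methylene end and C8 as its central carbon. The other is `CC[C:5](=[O:6])C=O`, a keto aldehyde in which C5 is a ketone carbon between the ethyl group and the formyl group, with no stereocentre left. The bonds C3-C5 and O6-C8 break. No atom gains a new partner: C3-C8 rises to a double bond, and C5-O6 rises to a double bond. The two levels differ in how the energy is computed, not in the structures: the geometries are those of B3LYP-D3(BJ)/def2-SVP; all energies are electronic energies in the gas phase; each reaction energy is taken between the separate, relaxed molecules of the two sides. At M06-2X/def2-TZVP this step's reaction energy is 28.8 kcal/mol; at ωB97M-V/def2-TZVP it is 30.2 kcal/mol: a shift of +1.4 kcal/mol. Among the 167 steps counted for this class, the same change of level shifts the reaction energy by +1.6 kcal/mol in the median, by +1.0 kcal/mol to +2.1 kcal/mol in eight of ten; this step, one of those counted, lies inside that span. For a further step of this class, the reaction energy at ωB97M-V/def2-TZVP is estimated as the one at M06-2X/def2-TZVP plus 1.6 kcal/mol, usually to within 0.6 kcal/mol, that span's farthest reach from its median; such a margin covers the move from one level to the other and says nothing of the error left at the second. Worked on this step, 28.8 kcal/mol plus 1.6 kcal/mol makes 30.4 kcal/mol; at ωB97M-V/def2-TZVP the calculation gives 30.2 kcal/mol, a gap of 0.2 kcal/mol, inside the margin.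

How often such an estimate holds was counted on some computed cases of the class; for further cases it may hold less often.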